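Let us put the step on the board and read it: `[CH:9]#[N+:1][CH2-:7].c1ccc([C:5]#[CH:2])nc1>>c1ccc([C:5]2=[CH:2][CH:9]=[N:1][CH2:7]2)nc1`. We start with the alkyne. C5 and C2 are its two carbons, C5 carries the pyridine ring through the ring carbon beside the nitrogen, and C2 carries a single hydrogen. In the other partner N1 sits in the middle with a formal positive charge. C9 is its triply bonded neighbour and bears one hydrogen, and C7 is a methylene end with the formal negative charge. Two bonds must form, C9-C2 and C7-C5. The product carries a five-membered ring with the pyridine ring on it. The step drawn here, read from left to right, is a 1,3-dipolar cycloaddition of a nitrile ylide to an alkyne.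

What would we expect from these drawings alone? The forecaster reasoned that the ylide would be a high-lying, electron-rich dipole with a small gap to the alkyne. The pyridyl group should lower the alkyne's acceptor orbital and shrink that gap further. Bending the linear alkyne carbons and distorting the ylide would cost something on the way up. For the overall energy, the forecaster reasoned that two single bonds would replace two pi bonds, and that the dipole would lose its zwitterionic character. The forecaster expected some offset from a loss of the alkyne's conjugation with the pyridine ring, a mistaken premise, since the product's C5-C2 double bond is still conjugated with that ring.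

Now we need energies. For everything on this board, what follows is electronic energy at ωB97M-V/def2-TZVP on geometries from B3LYP-D3(BJ)/def2-SVP in the gas phase, with each barrier counted from the separated molecules, wherever nothing else is named. The saddle point stands at a barrier of 6.3 kcal/mol in electronic energy above the separated molecules at ωB97M-V/def2-TZVP//B3LYP-D3(BJ)/def2-SVP in the gas phase. The blind forecast of 9.0 kcal/mol for the barrier in electronic energy above the separated molecules at ωB97M-V/def2-TZVP//B3LYP-D3(BJ)/def2-SVP in the gas phase turned out 2.7 kcal/mol too high.

Next we move the zero. The same saddle point also carries a barrier of 11.1 kcal/mol in electronic energy above the complex of the two partners at ωB97M-V/def2-TZVP//B3LYP-D3(BJ)/def2-SVP in the gas phase. The distance between the two zeros comes next. Counted from the complex of the two partners the barrier in electronic energy at B3LYP-D3(BJ)/def2-SVP in the gas phase is 6.9 kcal/mol higher than counted from the separated molecules. Keep basis-set superposition in mind: with a double-zeta basis, partners that sit close use each other's basis functions, so the complex and the saddle point both come out a few kcal/mol too low relative to the separated molecules.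

Now we hold the geometries still and change the method. Side by side, with the saddle point and the minima on both sides kept as optimised at B3LYP-D3(BJ)/def2-SVP, the barrier in electronic energy above the separated molecules in the gas phase comes to 3.2 kcal/mol at B3LYP-D3(BJ)/def2-SVP, 2.1 kcal/mol at B3LYP-D3(BJ)/6-31G(d), 5.3 kcal/mol at M06-2X/6-311+G(d,p), 6.6 kcal/mol at ωB97X-D/6-311+G(d,p) and 6.3 kcal/mol at ωB97M-V/def2-TZVP. Staying with the same functional, set against B3LYP-D3(BJ)/def2-SVP, B3LYP-D3(BJ)/6-31G(d)//B3LYP-D3(BJ)/def2-SVP lowers the barrier, counted from the separated molecules, by 1.1 kcal/mol; both barriers are in electronic energy in the gas phase. Changing the functional, set against B3LYP-D3(BJ)/def2-SVP, M06-2X/6-311+G(d,p)//B3LYP-D3(BJ)/def2-SVP raises the barrier, counted from the separated molecules, by 2.1 kcal/mol; both barriers are in electronic energy in the gas phase. Moving on again, set against B3LYP-D3(BJ)/def2-SVP, ωB97X-D/6-311+G(d,p)//B3LYP-D3(BJ)/def2-SVP raises the barrier, counted from the separated molecules, by 3.4 kcal/mol; both barriers are in electronic energy in the gas phase.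

Last we surround the molecules with a continuum. For the first solvent, going from the gas phase to a conductor-like polarizable continuum model of acetonitrile at B3LYP-D3(BJ)/def2-SVP, in electronic energy, raises the barrier, counted from the separated molecules, by 3.2 kcal/mol, and going from the gas phase to the SMD (solvation model based on density) continuum model of acetonitrile at B3LYP-D3(BJ)/def2-SVP, in electronic energy, raises the barrier, counted from the separated molecules, by 2.6 kcal/mol. With the other solvent, going from the gas phase to a conductor-like polarizable continuum model of toluene at B3LYP-D3(BJ)/def2-SVP, in electronic energy, raises the barrier, counted from the separated molecules, by 1.7 kcal/mol, and going from the gas phase to the SMD (solvation model based on density) continuum model of toluene at B3LYP-D3(BJ)/def2-SVP, in electronic energy, raises the barrier, counted from the separated molecules, by 1.1 kcal/mol.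

Where does the step lead? The step has a -99.1 kcal/mol reaction energy in electronic energy between the separate, relaxed molecules of the two sides at ωB97M-V/def2-TZVP//B3LYP-D3(BJ)/def2-SVP in the gas phase. The blind forecast of -68.0 kcal/mol for the reaction energy in electronic energy between the separate, relaxed molecules of the two sides at ωB97M-V/def2-TZVP//B3LYP-D3(BJ)/def2-SVP in the gas phase turned out 31.1 kcal/mol too high. The path has a -94.2 kcal/mol reaction energy in electronic energy between the minima at the two ends of the path at ωB97M-V/def2-TZVP//B3LYP-D3(BJ)/def2-SVP in the gas phase. The same path also has a -90.3 kcal/mol reaction energy in electronic energy between the minima at the two ends of the path at B3LYP-D3(BJ)/def2-SVP in the gas phase.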